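Each reacting atom in `COC(=O)[N-:8]/[N+:2](C)=[N:9]/C.FC(F)[C:6]#[CH:3]>>COC(=O)[N:8]1[N:2](C)[N:9](C)[CH:3]=[C:6]1C(F)F` carries a group that can be read off the drawing. As drawn, from left to right, this step is a 1,3-dipolar cycloaddition of an azimine to an alkyne. In the azimine, three nitrogen atoms form a chain, N8, N2 and N9. The terminal atom N8 bears a methoxycarbonyl group and the formal negative charge. The central atom N2 bears a methyl group and the formal positive charge, and the other terminal atom, N9, bears a second methyl group. As drawn, a single bond joins N8 to N2 and a double bond joins N2 to N9. In the alkyne, a triple bond joins C3 and C6. C3 is the terminal carbon and carries one hydrogen, while C6 carries a difluoromethyl group.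

Each terminal nitrogen of the chain pairs with one carbon of the alkyne, and two bonds form in this step. N9-C3 is the new bond between the methyl-bearing end of the chain and the hydrogen-bearing carbon. N8-C6 is the new bond between the nitrogen with the methoxycarbonyl group and the carbon with the difluoromethyl group. N9-N2 drops to a single bond. C3-C6, a triple bond in the alkyne, is a double bond in the product. The product is a ring of five atoms, N8, N2, N9, C3 and C6, with no formal charges in its drawing. The methoxycarbonyl and difluoromethyl groups stand on neighbouring ring atoms, N8 and C6.

Gas phase, electronic energies, barriers from the complex of the two partners; the geometries come from B3LYP-D3(BJ)/def2-SVP. From the separated molecules this step's barrier at B3LYP-D3(BJ)/def2-SVP reads 1.2 kcal/mol; they first bind to a complex 11.4 kcal/mol below them, and from that complex the barriers here are counted. The depth of the complex is no sharp number here: in a double-zeta basis close partners borrow each other's basis functions, and that lowers both the complex and the transition state by a few kcal/mol against the separated molecules. The barrier of this step: 12.6 kcal/mol at B3LYP-D3(BJ)/def2-SVP; 14.9 kcal/mol at ωB97M-V/def2-TZVP; the move, +2.3 kcal/mol. For that change the class's median is +3.1 kcal/mol over 304 steps computed alike; eight of ten lie between +1.9 kcal/mol and +4.6 kcal/mol; this step lies inside that span. Add the class's median to a barrier at B3LYP-D3(BJ)/def2-SVP: in eight of ten or more of these steps the sum lay within 1.5 kcal/mol of the barrier at ωB97M-V/def2-TZVP; on a next step of the class allow for as much. For this step too the sum came within the allowance: 15.7 kcal/mol, 0.8 kcal/mol from its barrier at ωB97M-V/def2-TZVP; without the median added the miss is 2.3 kcal/mol; this step is one of the 304 steps counted.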